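`N#C[C@@H:8]1[C:4](=O)[CH:9]=[C:1]1c1ncco1`

On the four-membered ring as drawn, a cyano group sits on C8 and an oxazole ring sits on C1, and these two ring carbons are neighbours: `N#C[C@@H:8]1[C:4](=O)[CH:9]=[C:1]1c1ncco1>>N#C/[CH:8]=[C:1](\c1ncco1)[CH:9]=[C:4]=O`. The step drawn here, read from left to right, is an electrocyclic ring opening of a cyclobutenone to a vinylketene.

Notes on the reactant, going round the ring. C8 is a saturated carbon and a stereocentre: it carries one hydrogen and the cyano group, and its two ring bonds go to C1 and C4. C4 is the ketone carbon of the ring. It carries its doubly bonded oxygen and no other substituent, and its two ring bonds go to C8 and C9. C9 carries one hydrogen and is doubly bonded to C1. C1 has no hydrogen. Outside the ring it carries the oxazole, attached through the carbon that stands between the nitrogen and the oxygen of that five-membered ring.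

Four bonds change, all of them in the four-membered ring. C4-C8 breaks, and this is the one bond lost outright. C4-C9 rises to a double bond. C1-C8 rises to a double bond. C9-C1 drops to a single bond. The carbon-oxygen double bond, the cyano group, the oxazole and both ring hydrogens are absent from the list of changing bonds.

The product, `N#C/[CH:8]=[C:1](/[CH:9]=[C:4]=O)c1ncco1`, is an open chain with two new features. One is the ketene unit: C4 now bears two double bonds, one to its oxygen and one to C9. The other is the double bond C1-C8, with the cyano group and the oxazole cis across it. The stereocentre at C8 is gone.

Both barriers count from the minimum at the reactant end of the path, at B3LYP-D3(BJ)/def2-SVP in the gas phase, with geometries and harmonic frequencies of that level; in this class one molecule passes through the saddle point. Added here is the change in zero-point energy, the energy that a molecule's vibrations keep even at absolute zero. This reaction's barrier: 17.4 kcal/mol in electronic energy, 15.9 kcal/mol with zero-point energy; the correction is -1.5 kcal/mol. 96 reactions of the class are counted: their median correction is -1.6 kcal/mol, and four of five run from -1.8 kcal/mol to -1.4 kcal/mol. A margin of 0.2 kcal/mol around the electronic barrier less 1.6 kcal/mol took in at least four in five of these reactions: keep it for a further reaction. For this reaction the median correction gives 15.8 kcal/mol, the computed barrier 15.9 kcal/mol: a gap of 0.1 kcal/mol, inside the margin.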